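How high is the barrier when this molecule rearranges through a chair and through a boat, and what sets the two transition states apart?

Let us start with what the two paths share. Both begin from one molecule, `COc1ccc(/[CH:7]=[CH:3]\[O:4][CH2:1][CH:2]=[CH2:6])cc1`. Read its chain by the labels: C1 is a methylene carbon bound to O4, and it is also bound to C2, which carries the terminal carbon C6 through a double bond. On its other side O4 is bound to C3, and C3 is doubly bound to C7, the carbon that bears the methoxy-substituted benzene ring.

Here is the change as drawn: `COc1ccc(/[CH:7]=[CH:3]\[O:4][CH2:1][CH:2]=[CH2:6])cc1>>COc1ccc([C@H:7]([CH2:6][CH:2]=[CH2:1])[CH:3]=[O:4])cc1`. One new bond, C7-C6, forms, and one bond, O4-C1, breaks. In the same step C3-O4 rises to a double bond, C1-C2 rises to a double bond, C7-C3 drops to a single bond and C2-C6 drops to a single bond. C7 ends up with four different neighbours: a hydrogen, the benzene ring, C3 and C6. So it is a stereocentre.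

The bonds are the same on both paths, and the paths go by their names. The chair path leads to `[CH2:1]=[CH:2][CH2:6][C@H:7]([CH:3]=[O:4])c1ccc(OC)cc1` and the boat path to `[CH2:1]=[CH:2][CH2:6][C@@H:7]([CH:3]=[O:4])c1ccc(OC)cc1`; the two drawings are mirror images, but the hand drawn is arbitrary, since the reactant is achiral and each path gives both enantiomers. At the transition state the reacting atoms form a ring of six atoms on both paths: C7, C3, O4, C1, C2 and C6. On the chair path these atoms lie roughly as in the chair form of cyclohexane, on the boat path roughly as in its boat form.

That leaves three questions open. How far have C7-C6 and O4-C1 come at each transition state? How high is each barrier? And what differs between the two saddle points?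

Take the chair path. Its optimised transition state has C7-C6 at 2.49 Å and O4-C1 at 2.01 Å at the chair transition state. To say how far each bond has come we need one convention: bond orders are Wiberg bond orders in the IAO basis, at B3LYP-D3(BJ)/def2-SVP. On that scale, C7-C6 stands at 25% of its change in bond order at the chair transition state, and O4-C1 stands at 60% of its change in bond order. Which of the two has come further? At the chair transition state, C7-C6 is less advanced than O4-C1.

Now the boat path. Its saddle point has C7-C6 at 2.59 Å and O4-C1 at 2.12 Å at the boat transition state. In bond order, C7-C6 stands at 24% of its change in bond order, and O4-C1 stands at 68% of its change in bond order. The same question applies here. At the boat transition state, C7-C6 is less advanced than O4-C1. And where do these saddle points stand along the way from reactant to product? The transition state is central in both paths.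

Now the energies, with their convention: unless something else is named, an energy here is an electronic energy at ωB97M-V/def2-TZVP on geometries from B3LYP-D3(BJ)/def2-SVP in the gas phase and a barrier is counted from the reactant at its lowest located minimum. What does the rearrangement give overall? In the calculation, the reaction energy in electronic energy between the reactant and the product, each at its lowest located minimum at ωB97M-V/def2-TZVP//B3LYP-D3(BJ)/def2-SVP in the gas phase on the boat path, -17.1 kcal/mol, and that on the chair path, -17.1 kcal/mol, are about the same. And the barriers? In the computed profiles, from the boat path to the chair path the barrier in electronic energy above the reactant at its lowest located minimum at ωB97M-V/def2-TZVP//B3LYP-D3(BJ)/def2-SVP in the gas phase goes down by 4.6 kcal/mol, from 35.4 kcal/mol to 30.8 kcal/mol. On these two barriers, the chair path is favoured over the boat path, of the paths computed. A second pair of barriers comes from the calculation as well: the barrier in electronic energy above the reactant at its lowest located minimum at B3LYP-D3(BJ)/def2-SVP in the gas phase on the boat path, 27.7 kcal/mol, is higher than that on the chair path, 24.5 kcal/mol.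

Now set the two saddle points side by side, one bond at a time. For the forming bond, C7-C6 at the boat transition state, 2.59 Å, is longer than that bond at the chair transition state, 2.49 Å, and the share of its change in bond order that C7-C6 has made at the boat transition state, 24%, and that at the chair transition state, 25%, are about the same. For the breaking bond, O4-C1 at the chair transition state, 2.01 Å, is shorter than that bond at the boat transition state, 2.12 Å, and the share of its change in bond order that O4-C1 has made at the boat transition state, 68%, is larger than that at the chair transition state, 60%.

Does the O4-C1 distance at the transition state go along with the barrier in this pair?

In this pair the lower barrier in electronic energy above the reactant at its lowest located minimum at ωB97M-V/def2-TZVP//B3LYP-D3(BJ)/def2-SVP in the gas phase goes with the shorter O4-C1 distance at the transition state.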